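Let us start with what stands on the board. The reactant `C[C:9](C)=[CH:3][N:4]=[O:7]` is an open chain: C9 carries two methyl groups and is doubly bonded to C3, C3 bears one hydrogen and is singly bonded to N4, and N4 is doubly bonded to the terminal O7. The product `C[C:9]1(C)[O:7][N:4]=[CH:3]1` is a ring of four atoms as drawn, still with both methyl groups on C9.

We read the changes off the two drawings. C9-O7 forms, and this is the one new bond. C9-C3 drops to a single bond. C3-N4 rises to a double bond. N4-O7 drops to a single bond. Nothing leaves the molecule and no hydrogen moves. At the saddle point the reacting atoms C9, C3, N4 and O7 form a ring of four atoms.

Now we need a convention for the energies: barriers are counted from the minimum at the reactant end of the path; unless something else is named they are given in electronic energy, in the gas phase, at B3LYP-D3(BJ)/def2-SVP. The saddle point and the minima on both sides were optimised there, and every other level is a single point on those structures.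

What is open? How high is the climb at the geometry's own level? What do the other two levels make of it? What does each give for the reaction energy?

Taking the barriers in turn, with the saddle point and the minima on both sides kept as optimised at B3LYP-D3(BJ)/def2-SVP, the barrier in electronic energy above the minimum at the reactant end of the path in the gas phase comes to 32.8 kcal/mol at B3LYP-D3(BJ)/def2-SVP, 33.0 kcal/mol at B3LYP/def2-SVP and 33.0 kcal/mol at ωB97M-V/def2-TZVP.

Next we turn to the two ends of the path. The geometry's own level yields a reaction energy in electronic energy between the minima at the two ends of the path at B3LYP-D3(BJ)/def2-SVP in the gas phase that comes to -1.7 kcal/mol. Leaving out the dispersion term, we find a reaction energy in electronic energy between the minima at the two ends of the path at B3LYP/def2-SVP//B3LYP-D3(BJ)/def2-SVP in the gas phase that comes to -1.8 kcal/mol. The third level returns a reaction energy in electronic energy between the minima at the two ends of the path at ωB97M-V/def2-TZVP//B3LYP-D3(BJ)/def2-SVP in the gas phase that comes to -7.4 kcal/mol.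

We come back to the barrier and its shifts, in the same order of levels. Set against B3LYP-D3(BJ)/def2-SVP, B3LYP/def2-SVP//B3LYP-D3(BJ)/def2-SVP moves the barrier, counted from the minimum at the reactant end of the path, by 0.3 kcal/mol, which counts as about the same, both in electronic energy in the gas phase. Set against B3LYP-D3(BJ)/def2-SVP, ωB97M-V/def2-TZVP//B3LYP-D3(BJ)/def2-SVP moves the barrier, counted from the minimum at the reactant end of the path, by 0.2 kcal/mol, which counts as about the same, both in electronic energy in the gas phase.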